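Start with the drawing: `C[C:5]#[N+:4][O-:7].CN(c1ccc(C(F)(F)F)cc1)[C:6]#[N:2]>>CN(c1ccc(C(F)(F)F)cc1)[c:6]1[o:7][n:4][c:5](C)[n:2]1`. In one molecule, C5 carries a methyl group and a triple bond to N4, and N4 carries O7, with a formal plus charge on N4 and a formal minus charge on O7. In the other molecule, C6 is the carbon of the cyano group. It sits on an amine nitrogen that also holds a methyl group and a benzene ring bearing a trifluoromethyl group. N2 is the cyano nitrogen, and it has no other neighbour.

The step drawn here, read from left to right, is a 1,3-dipolar cycloaddition of a nitrile oxide to a cyano group. Partner A is `C[C:5]#[N+:4][O-:7]`, which bears N4, C5 and O7, and partner B is `CN([C:6]#[N:2])c1ccc(C(F)(F)F)cc1`, which bears N2 and C6.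

Two bonds have to form, C5-N2 and O7-C6, and the product holds a five-membered ring of C5, N4, O7, C6 and N2. That leaves open questions. How far have the new bonds come at the top of the climb? Which partner hands charge to the other? What does it cost to bend each partner into shape?

Take the geometry next. The optimised saddle point has C5-N2 at 2.05 Å and O7-C6 at 2.30 Å at the transition state. The closed ring has C5-N2 at 1.37 Å at the product end of the path and O7-C6 at 1.35 Å.

Bond orders give a second measure of progress. The charges are IAO charges and the bond orders are of Wiberg's kind, in the IAO basis, at B3LYP-D3(BJ)/def2-SVP. The bond order of C5-N2 at the transition state, 0.29, is larger than that of O7-C6, 0.20, and on average the two forming bonds stand at 21% of their change in bond order at the transition state. Among the bonds already drawn in the partners, the calculation has N4-O7 with a bond order of 1.33, C5-N4 with a bond order of 2.16 and N2-C6 with a bond order of 2.46. Where does this put the structure on the road from one side of the arrow to the other? The saddle point is early, and along the path the bonds change in one stage.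

Which way does charge move? Partner A has given up 0.03 e of charge at the transition state, and partner B has taken up 0.03 e of charge at the transition state. On the orbital side, the gap from the HOMO of partner A to the LUMO of partner B at B3LYP-D3(BJ)/def2-SVP, 5.7 eV, is smaller than the gap from the HOMO of partner B to the LUMO of partner A at B3LYP-D3(BJ)/def2-SVP, 7.4 eV.

Now for the energies. What follows is free energy (harmonic, 1 M) at ωB97M-V/def2-TZVP on geometries from B3LYP-D3(BJ)/def2-SVP in the gas phase, with each barrier counted from the complex of the two partners, wherever nothing else is named. How high is the climb? The step faces a barrier that comes to 22.4 kcal/mol above the complex of the two partners, in free energy (harmonic, 1 M) at ωB97M-V/def2-TZVP//B3LYP-D3(BJ)/def2-SVP in the gas phase.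

What does the bending cost, in electronic energy? The electronic distortion energy of partner B at B3LYP-D3(BJ)/def2-SVP in the gas phase, 5.6 kcal/mol, is smaller than that of partner A, 19.8 kcal/mol. The 19.8 kcal/mol of electronic energy to distort partner A, the 5.6 kcal/mol of electronic energy to distort partner B and the electronic interaction energy of -17.3 kcal/mol between them add up to the barrier of 8.1 kcal/mol in electronic energy above the separated molecules at B3LYP-D3(BJ)/def2-SVP in the gas phase.

Where does the step end? The path closes with a -49.7 kcal/mol reaction energy between the minima at the two ends of the path, in free energy (harmonic, 1 M) at ωB97M-V/def2-TZVP//B3LYP-D3(BJ)/def2-SVP in the gas phase.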